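`c1ccc([CH2:7]/[CH:5]=[CH:6]\[CH:1]=[CH:4]/[CH:9]=[CH2:3])nc1>>c1ccc(/[CH:7]=[CH:5]/[CH:6]=[CH:1]\[CH:4]=[CH:9]/[CH3:3])nc1`

`NC(=O)[CH2:7]/[CH:5]=[CH:6]\[CH:1]=[CH:4]/[CH:9]=[CH2:3]>>NC(=O)/[CH:7]=[CH:5]/[CH:6]=[CH:1]\[CH:4]=[CH:9]/[CH3:3]`

Taken from left to right as drawn, the one reaction is a [1,7]-sigmatropic hydrogen shift and so is the other.

One group is exchanged between the two structures: the 2-pyridyl member bears a 2-pyridyl ring on C7, the carbamoyl member a carbamoyl group. On the left-hand side of each reaction stands an open-chain triene with double bonds at C5-C6, C1-C4 and C9-C3; C3 is a methylene end, and C7, a methylene carbon joined to C5, carries H7 and the exchanged group. On the right-hand side stands an isomeric triene, with C3 a methyl end and C7 a carbon of the double bond to C5. For both members, H7-C3 forms and H7-C7 breaks. C7-C5, C6-C1 and C4-C9 each rise to a double bond, while C5-C6, C1-C4 and C9-C3 each drop to a single bond. The exchanged group stands on C7 on both sides, directly on an atom whose bonds change: in the 2-pyridyl member through the ring carbon next to the ring nitrogen, in the carbamoyl member through the carbonyl carbon. C3 lies at the other end of the chain from C7, six carbon-carbon bonds away.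

Two reaction energies within 1.0 kcal/mol of each other are too close to call; otherwise the more negative one is named as the lower; a reaction energy is, for both members, the difference between the reactant and the product, each at its lowest located minimum, left-hand side subtracted from right-hand side; the structures of reactants and products were optimised once, at B3LYP-D3(BJ)/def2-SVP, and both levels use them; what is compared throughout is the electronic reaction energy in the gas phase.

At B3LYP/def2-SVP the 2-pyridyl member shows a reaction energy of -10.0 kcal/mol, the carbamoyl member one of -6.4 kcal/mol: the 2-pyridyl member is lower in reaction energy by 3.6 kcal/mol.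

Taken at B3LYP-D3(BJ)/def2-SVP, the reaction energy is -8.6 kcal/mol in the 2-pyridyl member's case and -5.1 kcal/mol in the carbamoyl member's; the difference comes to 3.5 kcal/mol, and the lower value belongs to the 2-pyridyl member.

The difference, the carbamoyl member's reaction energy less the 2-pyridyl member's, is itself a reaction energy: that of a formal exchange, the carbamoyl member's reaction run forwards and the 2-pyridyl member's run backwards.

Between B3LYP/def2-SVP and B3LYP-D3(BJ)/def2-SVP the shifts in reaction energy are +1.4 kcal/mol for the 2-pyridyl member, +1.3 kcal/mol for the carbamoyl member; the difference between the two changes by 0.1 kcal/mol, from +3.6 kcal/mol to +3.5 kcal/mol.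

For this class the count runs over 164 pairs, which draw on 66 reactions: one reaction energy shifts by 1.1 kcal/mol and a pair's difference by 0.3 kcal/mol (median sizes); in eight pairs out of ten the difference changes by 0.7 kcal/mol at most; a lower member is named at B3LYP/def2-SVP in 92 pairs; at B3LYP-D3(BJ)/def2-SVP that member stays lower in 82, gives way in none, and the call is too close in 10; that count includes this pair.

If a further pair from the class is to be judged, take the difference at B3LYP-D3(BJ)/def2-SVP to be its value at B3LYP/def2-SVP: within 0.7 kcal/mol of that value eight times out of ten; the lower member stays the lower in 82 of 92 pairs that can be ranked; for a single reaction energy the median shift is 1.1 kcal/mol, two times the difference's 0.3 kcal/mol or more; the accuracy of either level is not what these counts test.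

For this pair the rule is off by 0.1 kcal/mol, a miss within the 0.7 kcal/mol that covers eight pairs in ten; the ranking is the same both times: the 2-pyridyl member lies lower at B3LYP/def2-SVP and at B3LYP-D3(BJ)/def2-SVP.

How often such an estimate holds was counted on some computed cases of the class; for further cases it may hold less often.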